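Question: for the addition of `C#[N+][CH2-]` to `C=CC(=O)C(C)(C)C`, what is meant by the barrier, and how does its value depend on the way it is quoted?

Start with the structures as drawn. In `[CH:6]#[N+:9][CH2-:3]` the nitrogen N9 carries the formal positive charge and stands between two carbon ends: C6, which bears one hydrogen, and the methylene carbon C3, which carries the formal negative charge. In `CC(C)(C)C(=O)[CH:1]=[CH2:4]` the alkene carbon C1 is bonded to a carbonyl group whose other side holds a tert-butyl group, and C4 is an unsubstituted methylene end. To reach `CC(C)(C)C(=O)[C@H:1]1[CH:6]=[N:9][CH2:3][CH2:4]1`, C6-C1 forms and C3-C4 forms, which closes a five-membered ring with the acyl group on C1. C1-C4 drops to a single bond, and C6-N9 drops from a triple to a double bond. At the saddle point, the carbonyl group is s-cis to the reacting C1-C4 double bond.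

How high is this saddle point, and in which kind of energy? A convention is needed: unless something else is named, an energy here is an electronic energy at ωB97M-V/def2-TZVP on geometries from B3LYP-D3(BJ)/def2-SVP in the gas phase, and a barrier is counted from the separated molecules. On that footing the step has a 0.9 kcal/mol barrier in electronic energy above the separated molecules at ωB97M-V/def2-TZVP//B3LYP-D3(BJ)/def2-SVP in the gas phase.

What does each thermal term do to it? With the vibrational ground state included, the same saddle point has a 2.8 kcal/mol barrier in electronic energy with zero-point energy above the separated molecules at ωB97M-V/def2-TZVP//B3LYP-D3(BJ)/def2-SVP in the gas phase. The next kind is a 2.0 kcal/mol barrier in enthalpy above the separated molecules at ωB97M-V/def2-TZVP//B3LYP-D3(BJ)/def2-SVP in the gas phase. Then comes a 14.9 kcal/mol barrier in free energy (harmonic, 1 atm) above the separated molecules at ωB97M-V/def2-TZVP//B3LYP-D3(BJ)/def2-SVP in the gas phase. As for the size of that last move, going from electronic energy to free energy (harmonic, 1 atm) at B3LYP-D3(BJ)/def2-SVP in the gas phase raises the barrier, counted from the separated molecules, by 13.9 kcal/mol.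

Soft vibrations can be handled in another way. After Grimme, the entropy of each vibration is placed between that of a harmonic oscillator and that of a free rotor, closer to the rotor the softer the vibration is, while zero-point energy and enthalpy stay harmonic. With this treatment the calculation yields a 15.4 kcal/mol barrier in free energy (low modes after Grimme, 1 atm) above the separated molecules at ωB97M-V/def2-TZVP//B3LYP-D3(BJ)/def2-SVP in the gas phase. Changing the standard state as well leads to a 13.5 kcal/mol barrier in free energy (low modes after Grimme, 1 M) above the separated molecules at ωB97M-V/def2-TZVP//B3LYP-D3(BJ)/def2-SVP in the gas phase.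

What do other levels make of the same geometries? Side by side, the barrier in electronic energy above the separated molecules in the gas phase, always with the saddle point and the minima on both sides as optimised at B3LYP-D3(BJ)/def2-SVP, comes to -1.9 kcal/mol at B3LYP-D3(BJ)/def2-SVP, 3.9 kcal/mol at B3LYP/6-31G(d), -2.0 kcal/mol at PBE0-D3(BJ)/def2-TZVP and 0.9 kcal/mol at ωB97M-V/def2-TZVP. Against the level of the geometry, in electronic energy in the gas phase, the change from B3LYP-D3(BJ)/def2-SVP to B3LYP/6-31G(d)//B3LYP-D3(BJ)/def2-SVP raises the barrier, counted from the separated molecules, by 5.9 kcal/mol. Likewise, in electronic energy in the gas phase, the change from B3LYP-D3(BJ)/def2-SVP to PBE0-D3(BJ)/def2-TZVP//B3LYP-D3(BJ)/def2-SVP moves the barrier, counted from the separated molecules, by 0.1 kcal/mol, which counts as about the same.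

What does a surrounding medium do? For the polar medium, going from the gas phase to the SMD (solvation model based on density) continuum model of acetonitrile at B3LYP-D3(BJ)/def2-SVP, in electronic energy, moves the barrier, counted from the separated molecules, by 0.8 kcal/mol, which counts as about the same. For the other medium, going from the gas phase to the SMD (solvation model based on density) continuum model of toluene at B3LYP-D3(BJ)/def2-SVP, in electronic energy, moves the barrier, counted from the separated molecules, by 0.4 kcal/mol, which counts as about the same.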